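How high is the barrier of this step, and how long are the two changing bonds at its transition state?

A forecaster saw the structures and the bonds that change, and none of the numbers of the calculation. Here is the drawing it had: `Cn1c(C(=O)O)c(-c2ccc(C(C)(C)C)cc2)c(C#N)c1[S@:8]([CH2:4][CH:1]=[CH2:2])=[O:6]>>c1c(ccc(c1)C(C)(C)C)-c1c(C#N)c([S:8][O:6][CH2:2][CH:1]=[CH2:4])n(c1C(=O)O)C`.

The drawing shows a [2,3]-sigmatropic shift of an allyl sulfoxide.

Let us read the drawing slowly. In the reactant, S8 is bonded to O6, to C4 and to a pyrrole ring. That ring also carries a cyano group, a tert-butylphenyl group, a carboxylic acid group and a methyl group on nitrogen. In the product, O6 is bonded to S8 and to C2, and C1-C4 is a double bond. So C2-O6 forms and C4-S8 breaks, while C1-C4 turns into a double bond and C2-C1 becomes a single bond.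

The forecaster reasoned that the product would be less stable than the reactant, because a weak sulfur-oxygen single bond would replace the strong sulfinyl linkage. It reasoned that this uphill character should mean substantial progress at the transition state. The forecaster expected the carbon-sulfur bond to be well stretched there, and it expected the new carbon-oxygen bond to be long but clearly developing. The forecaster argued that the acceptor groups on the ring should stabilise the developing sulfenate-like sulfur, and it expected the ring nitrogen with its methyl group to offset this. The forecaster inferred its barrier from simple allyl sulfoxides, and it judged the net effect of the ring to be small.

Now let us turn to the calculation.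

Both geometries and energies are those of OrbMol v2 (a neural network potential).

The measure is gas-phase electronic energy, from the path's first minimum.

The climb comes first. This step has a barrier of 23.4 kcal/mol. The path was traced from one starting conformer.

The blind guess of 20.0 kcal/mol for the barrier was 3.4 kcal/mol too low.

Next comes a -5.0 kcal/mol reaction energy, from one end of the path to the other. At this level and along this path, the guess that the product would be less stable than the reactant did not hold.

Now we can look inside the transition state. Wiberg bond orders come from GFN2-xTB.

Around the allyl chain, the transition state has a C1-C4 bond order of 1.48 at the saddle point and a C2-C1 bond order of 1.48. The sulfur-oxygen link shows an S8-O6 bond order of 1.62.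

Take the breaking bond next. The computation finds C4-S8 measuring 1.83 Å at the start of the path and a C4-S8 distance of 2.42 Å in the transition structure.

The guess of 2.35 Å for C4-S8 was 0.07 Å too short.

This bond also shows a C4-S8 bond order of 0.37.

The forming bond remains. It shows a C2-O6 bond order of 0.30. Its lengths are a C2-O6 distance of 2.06 Å in the transition structure and a C2-O6 distance of 1.44 Å at the end of the path.

The blind guess of 2.10 Å for C2-O6 in the transition structure was 0.04 Å too long. The potential approximates ωB97M-V with def2-TZVPD. A shift fitted to DFT on like steps lowered the energy of the saddle point by three tenths of a kcal/mol. The gas-phase reaction energy does not settle the direction: in solution an allylic sulfoxide is usually more stable than its sulfenate, though less so with an electron-poor ring on sulfur.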